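What does the forecaster have on the board? The drawn structures, the bonds that change, the level and the medium; not one number from the calculation. Let us stand where it stood and write the step out: `CC(C)O[C@H:8]1[CH2:5][C@@H:6]2[CH:4]=[CH:7][C@H:10]1[CH:11]=[CH:9]2>>CC(C)O[CH:8]=[CH2:5].[cH:6]1[cH:4][cH:7][cH:10][cH:11][cH:9]1`. As drawn, from left to right, this step is a retro-Diels-Alder loss of an alkene from a bicyclooctadiene to an arene.

Let us read the left side slowly. C6 and C10 are the bridgeheads, and three two-carbon bridges join them. One bridge is C4 and C7, joined by a double bond. Another is C9 and C11, also joined by a double bond. The third is C5 and C8, saturated, with a methylene at C5 and the isopropoxy group on C8. Now the right side. C6-C5 and C10-C8 break, C8-C5 rises to a double bond, and that bridge leaves as a vinyl ether, `C=COC(C)C`. The six carbons C4, C6, C7, C9, C10 and C11 end up as benzene, `c1ccccc1`.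

What would someone make of this with only the drawing? The forecaster reasoned that a benzene ring built from this bridged skeleton should release a great deal of energy. The forecaster concluded that the transition state should sit early. The isopropoxy group comes next. The forecaster argued that the oxygen lone pair should stabilise partial positive charge on C8, and that C10-C8 should be the weaker bond. C10-C8 should then be the more stretched of the two at the transition state. C6-C5 should stay closer to a normal single bond for want of such help. It guessed a value for each of the two distances. For the barrier, the forecaster thought that a skeleton of this kind should need a thermal push. The isopropoxy group should lower that need somewhat by easing the path. It guessed a figure on that reasoning as well.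

Now we turn to the calculation. The level is ωB97M-V/def2-TZVP//B3LYP-D3(BJ)/def2-SVP in the gas phase, the energies are given in electronic energy and a barrier is counted from the reactant at its lowest located minimum, unless something else is named. The saddle point has a single imaginary frequency of 571i cm-1, and the path runs in one stage. Between the two sides of the drawing the calculation has a -4.3 kcal/mol reaction energy between the separate, relaxed molecules of the two sides, in electronic energy at ωB97M-V/def2-TZVP//B3LYP-D3(BJ)/def2-SVP in the gas phase. The height of the pass comes out as a 35.3 kcal/mol barrier above the reactant at its lowest located minimum, in electronic energy at ωB97M-V/def2-TZVP//B3LYP-D3(BJ)/def2-SVP in the gas phase. The blind forecast of 31.0 kcal/mol for the barrier in electronic energy above the reactant at its lowest located minimum at ωB97M-V/def2-TZVP//B3LYP-D3(BJ)/def2-SVP in the gas phase turned out 4.3 kcal/mol too low.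

Now the two breaking bonds, beginning at the methylene end, where the optimised structures have C6-C5 at 1.57 Å at the reactant end of the path and C6-C5 at 1.92 Å at the transition state. The forecast of 2.05 Å for C6-C5 turned out 0.13 Å too long, which counts as a hit. At the oxygen end we find C10-C8 at 1.58 Å at the reactant end of the path and C10-C8 at 2.34 Å at the transition state. The forecast of 2.35 Å for C10-C8 turned out 0.01 Å too long, which counts as a hit. C6-C5 makes up 67% of the stretching of the two breaking bonds in the imaginary mode, and C10-C8 makes up 33% of the stretching of the two breaking bonds in the imaginary mode.

Bond orders are Wiberg bond orders in the IAO basis and charges are IAO charges, at B3LYP-D3(BJ)/def2-SVP. With that convention on the board, the saddle point carries a bond order of 0.57 for C6-C5 at the transition state and a bond order of 0.36 for C10-C8. The leaving bridge and the ring carry a bond order of 1.34 for C8-C5, a bond order of 1.67 for C4-C7 and a bond order of 1.24 for C7-C10. How far has each breaking bond come? C6-C5 stands at 40% of its change in bond order, and C10-C8 stands at 62% of its change in bond order. C10-C8 is further along than C6-C5 at the transition state, with a synchronicity of 0.79 at the transition state. The two breaking bonds have made 51% of their change in bond order on average at the transition state. The blind forecast that the transition state would be early does not hold: the transition state is central.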